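The bonds that have to be made and broken can be read from the labels of `O=C1C=C(Br)C(=O)[CH:5]=[CH:1]1.C[C:9](=[O:10])[O:4][OH:7]>>O=C1C=C(Br)C(=O)[C@@H:5]2[C@H:1]1[O:7]2.C[C:9]([OH:10])=[O:4]`: C1-O7, C5-O7 and H7-O10 form, while O7-H7 and O7-O4 break. On the left stand a bromobenzoquinone, `O=C1[CH:1]=[CH:5]C(=O)C(Br)=C1`, and peracetic acid, `C[C:9](=[O:10])[O:4][OH:7]`. On the right stand the epoxide `O=C1C(Br)=CC(=O)[C@@H:1]2[O:7][C@H:5]12` and acetic acid, `C[C:9](=[O:4])[OH:10]`. The six-membered ring of the quinone holds two carbonyl groups and two carbon-carbon double bonds. One of these double bonds carries the bromine and stays as it is in the reaction as drawn; the other is C1-C5, with a hydrogen on each carbon. C5 is joined to the carbonyl carbon that neighbours the bromine-bearing carbon, and C1 is joined to the other carbonyl carbon. In the peroxy acid the chain runs from the methyl group to C9, which bears the carbonyl oxygen O10, then on to O4 and O7, and it ends at H7.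

Every bond at O7 is exchanged in this step: it starts out bonded to O4 and H7 and ends up bonded to C1 and C5. C1-C5 drops to a single bond. The epoxide carries a three-membered ring of two carbons and one oxygen, fused to the six-membered ring, which keeps both carbonyl groups and the bromine-bearing double bond. On the other side, H7 passes to O10, C9-O10 drops to a single bond and O4-C9 rises to a double bond. The two oxygens on C9 thus exchange roles: O10 ends as the hydroxyl oxygen of acetic acid and O4 as its carbonyl oxygen. All of these changes belong to one step, with a single saddle point between the complex of the two partners and the products. How high is that saddle point?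

Each number in a solvent rests on single points at the gas-phase geometries, in electronic energy at B3LYP-D3(BJ)/def2-SVP, and is set against the gas phase; the barrier is counted from the complex of the two partners; up to 0.5 kcal/mol counts as about the same. The calculation assigns this step a barrier of 27.7 kcal/mol in the gas phase. With the conductor-like model, acetonitrile lowers the barrier by 2.4 kcal/mol; toluene lowers it by 1.2 kcal/mol. With SMD, acetonitrile lowers the barrier by 2.4 kcal/mol; toluene lowers it by 1.2 kcal/mol. For each solvent the two continuum models, the conductor-like one and SMD, give barriers within 0.5 kcal/mol of each other. Charges are IAO charges. The named atoms are C1 and C5, the two ring carbons of the reacting double bond, C9, the carbonyl carbon of the peroxy acid, O10, O4 and O7, its three oxygens, and H7, the hydrogen on O7; at these atoms C1-O7, C5-O7 and H7-O10 form, O7-H7 and O7-O4 break, C1-C5 drops to a single bond, C9-O10 drops to a single bond and O4-C9 rises to a double bond. Signs aside, the named atoms bear about as much charge at the transition state as at the reactant end of the path. Take 100 steps computed alike whose named atoms bear about as much charge, signs aside, at the transition state: acetonitrile in the conductor-like model lowers the barrier in 47 of them, leaves it about the same in 35 and raises it in 18; this step is among the 47 with the lower barrier; in SMD acetonitrile lowers this step's barrier.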